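On the left of `C[c:2]1[n:3][n:7](-c2cccc(-c3ccoc3)c2)[c:8](=O)[o:5]1>>C[C:2]#[N+:3][N-:7]c1cccc(-c2ccoc2)c1.O=[C:8]=[O:5]`, a methyl group sits on C2, a phenyl ring sits on N7, and C8 carries a carbonyl oxygen outside the ring. The step drawn here, read from left to right, is a loss of carbon dioxide from a 1,3,4-oxadiazol-2(3H)-one to a nitrile imine. The reactant has a five-membered ring made of C2, N3, N7, C8 and O5. Inside that ring C2 is bonded to N3 and O5, N3 is bonded to N7, and C8 is bonded to N7 and O5, which places the carbonyl carbon between a nitrogen and an oxygen. N3 carries no group of its own. The phenyl ring on N7 has a furan ring at its meta position, joined through a furan carbon that has no bond to the furan oxygen. Two bonds break: C2-O5 and N7-C8. These two cuts split the ring into two molecules. One molecule holds C8, O5 and the carbonyl oxygen, and in it C8-O5 rises to a double bond, giving C8 a double bond to each oxygen. The other molecule is the nitrile imine, an open chain of C2, N3 and N7 with the methyl group at one end and the phenyl ring at the other. C2-N3 is a double bond in the ring as drawn and a triple bond in this chain. The chain is drawn with a formal positive charge on N3 and a formal negative charge on N7. Nothing was optimised in a solvent model: the gas-phase geometries are kept, and the energy in such a model is computed on them as they are; barriers are heights above the reactant at its lowest located minimum; the level is B3LYP-D3(BJ)/def2-SVP throughout, and the kind of energy is electronic. The barrier of this step is 54.0 kcal/mol in the gas phase, 49.8 kcal/mol in a conductor-like polarizable continuum model of acetonitrile: the change of medium shifts the barrier by -4.2 kcal/mol. Among the steps counted for the class, 111 in all, the barrier shifts by a median of -4.0 kcal/mol, in eight of ten steps by -5.4 kcal/mol to -2.7 kcal/mol; this step, itself counted, lies within that span. Where a further step of this class comes in, take 4.0 kcal/mol off its barrier in the gas phase to estimate the one in the conductor-like model of acetonitrile; that estimate has a margin of 1.4 kcal/mol (so far does the span reach from its median); the margin is on the shift alone, not on how true the continuum model is. This step's barrier by the rule is 54.0 kcal/mol less 4.0 kcal/mol, which is 50.0 kcal/mol; the barrier computed in the conductor-like model of acetonitrile is 49.8 kcal/mol; the gap, 0.2 kcal/mol, lies inside the margin; the barrier in the gas phase, left as it is, lies 4.2 kcal/mol from the value computed in the conductor-like model of acetonitrile.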